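The ring of atoms in which the bonds change has six members at the saddle point of this reaction: `Cl/[CH:3]=[CH:4]\[CH:5]=[CH2:7].N#C[C:1]#[CH:9]>>N#C[C:1]1=[CH:9][C@@H:3](Cl)[CH:4]=[CH:5][CH2:7]1`. The step drawn here, read from left to right, is a Diels-Alder reaction with an alkyne as the dienophile.

The diene `[CH2:7]=[CH:5]/[CH:4]=[CH:3]\Cl` is a chain of four carbons, C3, C4, C5 and C7, with two double bonds, C3-C4 and C5-C7, joined through the single bond C4-C5. C3, at one end of the chain, bears a chlorine atom and a hydrogen. C7, at the other end, is a methylene end with two hydrogens. C4 and C5 each bear one hydrogen. As drawn, the chlorine on C3 and the carbon C5 on C4 stand on the same side of the C3-C4 double bond. The alkyne `[CH:9]#[C:1]C#N` has its triple bond between C1 and C9. C1 bears the cyano group, and C9 bears a hydrogen.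

The labels pair the ends of the chain with the two alkyne carbons: C7 with C1, and C3 with C9. C7-C1 is a new bond. C3-C9 is a new bond in the same step. Within the former diene, C3-C4 drops to a single bond, C5-C7 drops to a single bond, and C4-C5 rises to a double bond. In the former alkyne, C1-C9 drops to a double bond.

What is new in the product `N#C[C:1]1=[CH:9][C@@H:3](Cl)[CH:4]=[CH:5][CH2:7]1` is a six-membered ring of carbon atoms. In that ring C1 bears the cyano group, C9 a hydrogen, and C7 two hydrogens. C3 bears the chlorine and a hydrogen and is a stereocentre, drawn as one enantiomer. The carbons that bear the cyano group and the chlorine are separated by C9.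

Both barriers count from the separated molecules, at B3LYP-D3(BJ)/def2-SVP, with geometries and harmonic frequencies of that level, as ideal gases at 298.15 K and 1 atm each; in this class two molecules meet at the saddle point. A Gibbs free energy of activation adds to the electronic barrier the changes in zero-point energy, thermal enthalpy and, times minus the temperature, entropy. This reaction's barrier: 19.9 kcal/mol in electronic energy, 32.2 kcal/mol in free energy; the correction is +12.3 kcal/mol. By itself the entropy term is +12.1 kcal/mol: two molecules that moved freely are one unit at the saddle point, and that motion is now vibration. Over 78 counted reactions of the class: a median of +12.2 kcal/mol, +11.3 kcal/mol to +12.6 kcal/mol for four in five; here it lies inside that range. Among these reactions a correction of +12.2 kcal/mol brought the electronic barrier to the one in free energy, within a margin of 0.9 kcal/mol, in at least four cases in five. Here: 19.9 kcal/mol plus 12.2 kcal/mol makes 32.1 kcal/mol, against 32.2 kcal/mol computed: 0.1 kcal/mol apart, inside the margin.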